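The bonds to be made in `O=[N+]([O-])c1ccc([N:1]=[N+:3]=[N-:4])cc1.CC(=O)[C:2]#[CH:8]>>CC(=O)[c:2]1[n:4][n:3][n:1](-c2ccc([N+](=O)[O-])cc2)[cH:8]1` are N1-C8 and N4-C2. No bond has to break outright: C8 stays joined to C2, and N3 to N4. As drawn, from left to right, this step is a 1,3-dipolar cycloaddition of an azide to an alkyne. Partner A is `[N-:4]=[N+:3]=[N:1]c1ccc([N+](=O)[O-])cc1`, which bears N1, N3 and N4, and partner B is `[CH:8]#[C:2]C(C)=O`, which bears C2 and C8. The product holds a five-membered ring. Around the new ring the atoms run N1, N3, N4, C2, C8 and back to N1. N1 carries the aryl ring, which bears a nitro group at the position opposite; C2 carries the acetyl group and C8 carries a hydrogen atom.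

With different groups on the two ends of each partner, does one new bond come ahead of the other? How far along is the pair at the saddle point, and which partner gives electrons?

The saddle point shows N1-C8 at 2.14 Å and N4-C2 at 2.21 Å at the transition state. The bond orders are of Wiberg's kind, in the IAO basis and the charges are IAO charges, at B3LYP-D3(BJ)/def2-SVP. The bond order of N1-C8 at the transition state, 0.30, and that of N4-C2, 0.28, are about the same. At the transition state, N1-C8 and N4-C2 are about equally far along, and the calculation assigns a synchronicity of 0.95 at the transition state. Along the path N1-C8 and N4-C2 change together. On average the two forming bonds stand at 22% of their change in bond order at the transition state, and the saddle point is early. Inside the two partners, the structure there holds an N3-N4 bond order of 2.15 at the transition state and a C8-C2 bond order of 2.50.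

Which partner gives electrons? The charges of the two partners offer a net charge of 0.00 e on partner A at the transition state and a net charge of 0.00 e on partner B at the transition state. For the atom with the aryl ring, the path has -0.25 e on N1 at the reactant end of the path and -0.16 e on N1 at the transition state. Among the frontier orbitals, the gap from the HOMO of partner B to the LUMO of partner A at B3LYP-D3(BJ)/def2-SVP, 4.7 eV, is smaller than the gap from the HOMO of partner A to the LUMO of partner B at B3LYP-D3(BJ)/def2-SVP, 5.4 eV.

Energies enter from here on, and energies are given in free energy (low modes after Grimme, 1 M) at ωB97M-V/def2-TZVP//B3LYP-D3(BJ)/def2-SVP in the gas phase and a barrier is counted from the separated molecules, unless something else is named. What does it cost to bend each partner into its shape at the saddle point? The electronic distortion energy of partner A at B3LYP-D3(BJ)/def2-SVP in the gas phase, 17.5 kcal/mol, is larger than that of partner B, 6.8 kcal/mol. Opposite this cost stands an electronic interaction energy of -12.2 kcal/mol between the two distorted partners at the transition state at B3LYP-D3(BJ)/def2-SVP in the gas phase.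

How high is the barrier, and where does the step end? The calculation gives a barrier of 29.4 kcal/mol above the separated molecules, in free energy (low modes after Grimme, 1 M) at ωB97M-V/def2-TZVP//B3LYP-D3(BJ)/def2-SVP in the gas phase. The step closes with a reaction energy of -59.3 kcal/mol between the separate, relaxed molecules of the two sides, in free energy (low modes after Grimme, 1 M) at ωB97M-V/def2-TZVP//B3LYP-D3(BJ)/def2-SVP in the gas phase.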